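`O=[C:8]=[CH:1]F.O=[N+]([O-])c1cccc([CH:6]=[O:3])c1`

Four ketenes appear in this case, and each carries a different group on its terminal carbon C1: `O=[C:8]=[CH:1]F` has a fluorine atom there, `O=[C:8]=[CH:1]Cl` a chlorine atom, `O=[C:8]=[CH:1]Br` a bromine atom and `C[CH:1]=[C:8]=O` a methyl group. In each of them C1 also bears one hydrogen atom and is doubly bonded to the central carbon C8, which in turn carries the ketene oxygen. The partner is the same throughout: `[O:3]=[CH:6]c1cccc([N+](=O)[O-])c1`, an aromatic aldehyde with a nitro group meta to the aldehyde group. Its aldehyde carbon C6 is attached to the ring and doubly bonded to O3. Written out for the fluoro member, the whole change is `O=[C:8]=[CH:1]F.O=[N+]([O-])c1cccc([CH:6]=[O:3])c1>>O=[N+]([O-])c1cccc([C@@H:6]2[C@@H:1](F)[C:8](=O)[O:3]2)c1`.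

Two bonds form in every member, C1-C6 and C8-O3. C1-C8 drops to a single bond, and C6-O3 drops to a single bond. Every product, such as `C[C@H:1]1[C:8](=O)[O:3][C@@H:6]1c1cccc([N+](=O)[O-])c1`, is a lactone with a four-membered ring. The group that varies stands directly on C1, one of the atoms that takes up a new bond, while the aldehyde part with C6 and O3 stays the same. By the atom attached to C1 the members fall into two groups: the fluoro, chloro and bromo members place a halogen there, and the methyl member places a carbon.

What might that one difference do to the height of the barrier? The forecaster reasoned that O3 would reach for the electrophilic carbon C8 and that negative charge would gather on C1. The forecaster judged that the barrier would depend on how far the group made C8 electrophilic and on how well it tolerated that charge. The forecaster reasoned that a methyl group would do the opposite of both and would give the highest barrier. All three halogens should withdraw electron density through the bonds and should bring the barrier below that of methyl. Fluorine was thought to be the strongest withdrawer of the three and also the strongest lone-pair donor into the ketene. Negative charge on C1 should sit uncomfortably beside its compact lone pairs. Chlorine and bromine should donate far less and should spread the charge by being large and polarizable. Bromine was thought to be the most polarizable and the weakest donor of the three. The forecaster expected that bromine would give the lowest barrier, with chlorine close behind, then fluorine and then methyl.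

One convention covers the energies: what follows is electronic energy at ωB97M-V/def2-TZVP on geometries from B3LYP-D3(BJ)/def2-SVP in the gas phase wherever nothing else is named, with each barrier counted from the separated molecules.

The blind forecast that the barriers would rise in the order the bromo member, the chloro member, the fluoro member and the methyl member does not hold: in rising order of the barrier in electronic energy above the separated molecules at ωB97M-V/def2-TZVP//B3LYP-D3(BJ)/def2-SVP in the gas phase: the fluoro member, 11.8 kcal/mol; the chloro member, 17.0 kcal/mol; the bromo member, 18.7 kcal/mol; the methyl member, 23.0 kcal/mol.

For the four members together the calculation gives a range of 11.2 kcal/mol between the lowest and the highest value of the barrier in electronic energy above the separated molecules at ωB97M-V/def2-TZVP//B3LYP-D3(BJ)/def2-SVP in the gas phase in the series.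

What do the saddle points themselves look like? Each can be read through the two bonds under construction, and the distances are the plainest place to start. For the carbon-oxygen bond, in rising order of the length of C8-O3 at the transition state: the bromo member, 1.64 Å, and the methyl member, 1.64 Å, and the chloro member, 1.66 Å, about the same; the fluoro member, 1.76 Å. The optimised structures have C1-C6 measuring 2.57 Å at the transition state of the fluoro member, next to C1-C6 measuring 2.57 Å at the transition state of the chloro member. In the remaining pair the carbon-carbon distances are C1-C6 measuring 2.54 Å at the transition state of the bromo member and C1-C6 measuring 2.55 Å at the transition state of the methyl member.

Distances are one measure, and bond orders are another. How far has each member come by that second measure? Bond orders are Wiberg bond orders in the IAO basis, at B3LYP-D3(BJ)/def2-SVP. On average the two forming bonds stand at 30% of their change in bond order at the transition state of the fluoro member; the transition state of the fluoro member is early. For chlorine and bromine, on average the two forming bonds stand at 36% of their change in bond order at the transition state of the chloro member, and on average the two forming bonds stand at 38% of their change in bond order at the transition state of the bromo member. The transition state of the chloro member is early, and the transition state of the bromo member is early. The methyl case reads as follows in the same terms: on average the two forming bonds stand at 40% of their change in bond order at the transition state of the methyl member, and the transition state of the methyl member is central.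

Within a single member, the two new bonds can also be set against each other. C8-O3 is further along than C1-C6 at the transition state of the chloro member. At the transition state of the bromo member, C1-C6 is less advanced than C8-O3, and at the transition state of the methyl member, C8-O3 is further along than C1-C6. How evenly do the two bonds change? The calculation assigns a synchronicity of 0.58 at the transition state of the chloro member and a synchronicity of 0.59 at the transition state of the bromo member. Two further values come from the other pair, a synchronicity of 0.63 at the transition state of the fluoro member and a synchronicity of 0.64 at the transition state of the methyl member.

Now the reaction energies, taken over the whole step from the separate molecules to the ring. Ring closure comes with a reaction energy of -41.6 kcal/mol in electronic energy between the separate, relaxed molecules of the two sides at ωB97M-V/def2-TZVP//B3LYP-D3(BJ)/def2-SVP in the gas phase for the fluoro member. Beside it stands a reaction energy of -34.6 kcal/mol in electronic energy between the separate, relaxed molecules of the two sides at ωB97M-V/def2-TZVP//B3LYP-D3(BJ)/def2-SVP in the gas phase for the chloro member. Then there is a reaction energy of -33.2 kcal/mol in electronic energy between the separate, relaxed molecules of the two sides at ωB97M-V/def2-TZVP//B3LYP-D3(BJ)/def2-SVP in the gas phase for the bromo member. The set is completed by a reaction energy of -32.2 kcal/mol in electronic energy between the separate, relaxed molecules of the two sides at ωB97M-V/def2-TZVP//B3LYP-D3(BJ)/def2-SVP in the gas phase for the methyl member.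

Does the reaction energy go along with the barrier among these members?

Among the four members, in every pair that differs in both, the lower barrier in electronic energy above the separated molecules at ωB97M-V/def2-TZVP//B3LYP-D3(BJ)/def2-SVP in the gas phase goes with the lower reaction energy between the separate, relaxed molecules of the two sides; in one further pair the barrier differs though the reaction energy does not.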